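We begin with the bonds that form and break, and we put the whole step on the board: `[RhH2+:4]<-1<-2(<-[OH:8]C)(<-[P:3](CC[P:6]1(c1ccccc1)c1ccccc1)(c1ccccc1)c1ccccc1)<-[CH2:2]=[CH:1]2[C@@]1(C(C=C([O:5]1)C(O)=O)=O)C>>[RhH+:4]<-1(<-[P:3](c2ccccc2)(CC[P:6]1(c1ccccc1)c1ccccc1)c1ccccc1)(<-[OH:8]C)[C@H:1]([C@@]1(C)[O:5]C(C(=O)O)=CC1=O)[CH3:2]`

C2-H4 forms, and Rh4-H4 and Rh4-C2 pass into an agostic contact. What happens here is a hydride shift from a cationic rhodium dihydride to the end carbon of a bound alkene. Arrows mark atoms through which ligands lend electrons to the metal, and arrows from neighbouring carbons stand for one side-on hold. Both geometries and energies were taken from the neural network potential OrbMol v2. In the starting complex Rh4 carries bis(diphenylphosphino)ethane and methanol. Around those two ligands we read the alkene C1-C2, the hydride H4 and a second hydride on Rh4. C1 hangs on a five-membered ring, at a carbon that bears a methyl group, the ring oxygen O5 and the ketone carbon, and the ring also carries a carboxylic acid group. The whole is a cation with one charge, treated without a counterion. The alkene starts lined up with the bond from Rh4 to H4, so no turn is in the barrier.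

Shown the drawing, the type of step and a note on the start, and no number, the forecaster took the metal for an electron-poor cationic centre that held the alkene fairly weakly, with H4 already aligned, and reasoned that the transfer would need little reorganisation and the barrier would be low. It sent H4 to the end carbon C2, which left rhodium on C1, a secondary carbon beside a quaternary ring carbon, and it judged that crowding against the phenyl groups would add a little to the barrier and weaken the new metal-carbon bond. It thought the electron-withdrawing oxygen and carbonyl neighbours would give some of that back by stabilising the alkyl-metal bond. Trading a pi bond and a metal-hydrogen bond for two sigma bonds looked favourable, but the lost alkene hold offset part of the gain, and it settled on moderate exothermicity. It pictured a five-coordinate alkyl hydride with an open site, perhaps partly filled by an agostic contact or a nearby oxygen. For the saddle point it chose an early to middling transition state, with the metal-hydrogen bond stretched only modestly and H4 strongly bridged between the metal and C2.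

OrbMol v2 approximates ωB97M-V/def2-TZVPD, and a small network taught at that level on similar steps corrected its electronic energies. We write the energies first. The scale is gas-phase electronic energy, from the starting minimum. We find a 2.4 kcal/mol barrier. A single initial conformer lies behind the barrier. The guess for the barrier, 8.0 kcal/mol, proved 5.6 kcal/mol too high. The second minimum sits 5.3 kcal/mol below the first. On the end minus the start the forecaster gave -7.0 kcal/mol, which is 1.7 kcal/mol too low. One barrier of the step, forward or back, lies near the method's error. Electronic energies hold no zero-point energy, while a hydrogen moves in this step.

What does the moving hydrogen do on its way over? Rh4-H4 moves from 1.57 Å through 1.61 Å at the top of the barrier to 1.86 Å. The guess for Rh4-H4 in the transition structure, 1.66 Å, was 0.05 Å too long. No length is given for C2-H4 in the transition structure, where the method is less certain. In the final form C2-H4 measures 1.17 Å. And where does the end carbon go? In the starting form Rh4-C2 is 2.22 Å, at the top of the barrier 2.22 Å, in the final form 2.33 Å. At the end H4 and C2 are held by Rh4 in an agostic contact, which the drawing omits. At the top of the barrier Rh4-C1 is 2.16 Å, in the final form 2.08 Å. C1-C2 reads 1.42 Å at the top of the barrier, against 1.39 Å in the starting form and 1.50 Å in the final form. The angle C1-Rh4-H4 runs from about 100° through about 85° at the top of the barrier to 69°. On the chelate we note two further distances. Rh4-P6 passes from 2.38 Å in the starting form to 2.35 Å at the top of the barrier and to 2.24 Å in the final form. In the starting form Rh4-P3 is 2.27 Å, at the top of the barrier 2.30 Å, in the final form 2.36 Å. The contact H8···O5 is 1.9 Å in the starting form, 1.9 Å at the top of the barrier and 1.8 Å in the final form. Forms with the ligands rearranged were not computed.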